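Look at the reaction as drawn: `C[C:7]1=[C:3](c2ccc(Br)cc2)[CH2:4][C:9](=O)[O:6][CH2:5]1>>C[C:7]([C:3](c1ccc(Br)cc1)=[CH2:4])=[CH2:5].O=[C:9]=[O:6]`. As drawn, from left to right, this step is a retro-hetero-Diels-Alder loss of carbon dioxide from a 3,6-dihydro-2-pyranone to a diene.

What do you find on and next to the reacting atoms? Start with the ring double bond between C3 and C7. C7 carries a methyl group, and C3 carries a para-bromophenyl group. Beside C3 stands C4, a methylene carbon, and beside C7 stands C5, a second methylene carbon. Now read on round the ring. C4 is bonded to C9, the carbonyl carbon, and C5 is bonded to O6, the ring oxygen. C9 and O6 are bonded to each other, and the two belong to the ester group. You can count six ring atoms in the reactant: C3, C4, C9, O6, C5 and C7.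

Which bonds break? There are two, C4-C9 and C5-O6, and both are single bonds of the ring. Each of them links a methylene carbon to the ester group. What becomes of the ester group? It is lost from the ring: O6-C9 rises to a double bond, and C9 with its two oxygens is now carbon dioxide. And the six-membered ring? It is gone, and an open chain stands in its place. C4-C3 rises to a double bond, C7-C5 rises to a double bond, and C3-C7 drops to a single bond. C4 and C5 are now the methylene ends of the diene.

In this class one molecule passes through the saddle point; its barriers here are measured from the reactant at its lowest located minimum, at B3LYP-D3(BJ)/def2-SVP, on that level's own geometries and harmonic frequencies, the gas ideal at 1 atm, 298.15 K. To the electronic barrier are added the changes in zero-point energy and thermal enthalpy and the entropy term, which is minus the temperature times the change in entropy. This step's barrier: 38.1 kcal/mol in electronic energy, 36.3 kcal/mol in free energy; the correction is -1.8 kcal/mol. 491 steps counted for the class: a median correction of -2.2 kcal/mol, four in five between -2.9 kcal/mol and -1.4 kcal/mol; this step's correction lies inside that range. To estimate a further step of this class, take 2.2 kcal/mol off its electronic barrier and expect to be within 0.8 kcal/mol, as for at least four in five counted steps. Applied here the rule yields 35.9 kcal/mol, the calculation 36.3 kcal/mol; that leaves 0.4 kcal/mol, which is inside the margin.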